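`O=[S@@:5]1[CH2:7][CH:9]=[CH:6][CH2:3][O:8]1>>O=[S:5]=[O:8].[CH2:7]=[CH:9][CH:6]=[CH2:3]`

`CO[C:9]1=[CH:6][CH2:3][O:8][S@@:5](=O)[CH2:7]1>>CO[C:9]([CH:6]=[CH2:3])=[CH2:7].O=[S:5]=[O:8]`

The two reactions drawn here belong to one class: read from left to right, each is a retro-hetero-Diels-Alder loss of sulfur dioxide from a sultine to a diene.

In the hydrogen member and the methoxy member alike, the reactant is a six-membered ring of S5, C7, C9, C6, C3 and O8. S5 bears a doubly bonded oxygen outside the ring, and a double bond joins C9 and C6. Two bonds break, C7-S5 and C3-O8, and the ring opens into two molecules. In the drawn products, C7-C9, C6-C3 and O8-S5 each rise to a double bond, while C9-C6 drops to a single bond. The one group that is changed stands on C9: the hydrogen member carries a hydrogen there, the methoxy member a methoxy group, bonded through its oxygen. C9 is next to C7, one end of a breaking bond; neither breaking bond touches C9 itself. The products are sulfur dioxide, holding S5 and O8, and a diene with the chain C7, C9, C6, C3: butadiene from the hydrogen member, and methoxybutadiene from the methoxy member, its methoxy group on an inner carbon of the chain.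

No structure is optimised anew for either level: the geometries are those of B3LYP-D3(BJ)/def2-SVP; the barriers are told in electronic energy, in the gas phase; which barrier is the lower is said only for gaps over 1.0 kcal/mol; the zero of both barriers is the reactant at its lowest located minimum. At B3LYP-D3(BJ)/def2-SVP the calculation gives 21.2 kcal/mol for the hydrogen member and 19.8 kcal/mol for the methoxy member; the methoxy member's is the lower by 1.4 kcal/mol. The hydrogen member's barrier stands at 27.0 kcal/mol and the methoxy member's at 24.1 kcal/mol at ωB97M-V/def2-TZVP; the methoxy member's is the lower by 2.9 kcal/mol. With the change of level the hydrogen member's barrier moves by +5.8 kcal/mol and the methoxy member's by +4.3 kcal/mol: the gap (the methoxy member's barrier less the hydrogen member's) goes from -1.4 kcal/mol to -2.9 kcal/mol and so moves by 1.5 kcal/mol. For the 240 pairs counted in this class, which 221 reactions make up, a gap moves by 0.4 kcal/mol in the median where a barrier moves by 5.6 kcal/mol (sizes alone), and by 1.2 kcal/mol or less in eight pairs of ten; of the 117 pairs whose gap is called at B3LYP-D3(BJ)/def2-SVP, the order is kept at ωB97M-V/def2-TZVP by 87, turned round by 1 and too close to call for 29; this pair is one of those counted. Should a further pair of this class come up, the gap at B3LYP-D3(BJ)/def2-SVP stands for the gap at ωB97M-V/def2-TZVP, give or take 1.2 kcal/mol in eight cases of ten; against a gap's 0.4 kcal/mol, a barrier's own median move is 5.6 kcal/mol: twice as much or more; how true either level is lies outside these numbers. With 1.5 kcal/mol, the move of this pair's gap lies beyond the 1.2 kcal/mol that eight of ten keep; the pair's order holds: the methoxy member has the lower barrier at B3LYP-D3(BJ)/def2-SVP and at ωB97M-V/def2-TZVP.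

How often such an estimate holds was counted on some computed cases of the class; for further cases it may hold less often.

Each member's transition state is the exo one; the endo paths are not compared here.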